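The forecaster thought first of a cycloaddition in which a four-carbon unit of one molecule would meet the alkene of the other. Let us put both on the board before we follow that thought any further. As the calculation names them, partner A is `CO[c:7]1[cH:8][cH:1][cH:5]o1`, which bears C1, C5, C7 and C8, and partner B is `C/[CH:9]=[CH:6]/C=O`, which bears C6 and C9. Partner A is a five-membered ring with one oxygen in it, and the methoxy group stands on C7. Partner B carries a methyl group on C9 and the aldehyde group on C6. The whole change, with labels, is `CO[c:7]1o[cH:5][cH:1][cH:8]1.C/[CH:9]=[CH:6]/C=O>>CO[C@:7]12O[C@H:5]([CH:1]=[CH:8]1)[C@H:6](C=O)[C@H:9]2C`. Two bonds form, C7-C9 and C5-C6, and the ring oxygen ends up as the bridge of a bicyclic product, `CO[C@@:7]12[CH:8]=[CH:1][C@@H:5](O1)[C@H:6](C=O)[C@H:9]2C`. On paper the double bond between C7 and C8 drops to a single bond, and the same goes for the one between C1 and C5. The alkene of partner B becomes single too, and a new double bond appears between C8 and C1.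

Now the forecast. The forecaster reasoned, mistakenly, that the methoxy group would polarise the four-carbon unit toward C7, when this donor in fact pushes electron density toward the far end, C5. From that mistaken premise it reasoned that C7 would carry the largest orbital coefficient (which in the HOMO really lies on C5), so that the bond from C7 to C9 should be the shorter of the two new bonds at the saddle point. The bond from C5 to C6 was expected to be the longer one there. For the energy, the forecaster argued that the ring of partner A would give up its cyclic stabilisation on reacting, and it expected the methyl and methoxy groups meeting across the bond from C9 to the new quaternary carbon to add something to the cost. The forecaster concluded that the barrier should come out moderate. It expected both forming bonds to be still long at the top, so that the transition state would be early.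

We turn to the optimised saddle point, which is endo, with partner B s-cis, and in which the reacting atoms form a ring of six atoms. As for the course of the path, the path runs in one stage. We look at the methoxy-bearing end of the ring to begin with. The optimised structure has C7-C9 at 1.97 Å at the transition state. On this distance, the forecast of 2.18 Å for C7-C9 was 0.21 Å too long. At the other end of partner A we find C5-C6 at 2.26 Å. The forecast of 2.38 Å for C5-C6 was 0.12 Å too long, which counts as a hit. For scale, the finished product has C7-C9 at 1.58 Å at the product end of the path and C5-C6 at 1.59 Å.

How far has the bonding come at that point? A word on definitions before we answer: the charges are IAO charges and the bond orders are of Wiberg's kind, in the IAO basis, at B3LYP-D3(BJ)/def2-SVP. For the two new bonds, C7-C9 stands at 56% of its change in bond order at the transition state, and C5-C6 stands at 38% of its change in bond order. Over the pair, on average the two forming bonds stand at 47% of their change in bond order. The carbon framework between them shows C8-C1 with a bond order of 1.59 and C7-C8 with a bond order of 1.17. The calculation also assigns a synchronicity of 0.80 at the transition state. Where the saddle point lies along the path: the blind forecast that the transition state would be early does not hold: the saddle point is central.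

What remains on the board is the height of the climb. We fix the convention once: what follows is electronic energy at B3LYP-D3(BJ)/def2-TZVP on geometries from B3LYP-D3(BJ)/def2-SVP in the gas phase wherever nothing else is named, with each barrier counted from the separated molecules. It helps to see what the climb is made of on the geometry's own level, where the 26.4 kcal/mol of electronic energy to distort partner A, the 18.1 kcal/mol of electronic energy to distort partner B and the electronic interaction energy of -27.2 kcal/mol between them add up to the barrier of 17.3 kcal/mol in electronic energy above the separated molecules at B3LYP-D3(BJ)/def2-SVP in the gas phase. Between the two partners, the electronic distortion energy of partner A at B3LYP-D3(BJ)/def2-SVP in the gas phase, 26.4 kcal/mol, is larger than that of partner B, 18.1 kcal/mol. The overall energy change is a reaction energy in electronic energy between the separate, relaxed molecules of the two sides at B3LYP-D3(BJ)/def2-TZVP//B3LYP-D3(BJ)/def2-SVP in the gas phase that comes to -2.6 kcal/mol. With the refined energies we arrive at a barrier of 22.3 kcal/mol in electronic energy above the separated molecules at B3LYP-D3(BJ)/def2-TZVP//B3LYP-D3(BJ)/def2-SVP in the gas phase. Against that figure, the blind forecast of 18.5 kcal/mol for the barrier in electronic energy above the separated molecules at B3LYP-D3(BJ)/def2-TZVP//B3LYP-D3(BJ)/def2-SVP in the gas phase was 3.8 kcal/mol too low. On the same geometries the more reliable ωB97M-V/def2-TZVP gives this step a barrier of 21.4 kcal/mol and a reaction energy of -13.7 kcal/mol.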